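Consider the rearrangement `C[C:9](=[N+:6]=[CH-:2])[CH:3]1O[CH2:5]1>>C[C:9]1=[CH:3]O[CH2:5][CH:2]=[N:6]1`, in which one molecule gives one molecule. How high is the barrier of this step, and what is its reaction energy? Barriers are counted from the reactant as the data set optimised it on its own; unless something else is named they are given in electronic energy, in the gas phase, at B3LYP-D3/TZVP. The energies are the RGD1 data set's own, at B3LYP-D3/TZVP; the set assigned the saddle point to this reaction with a trained classifier and reports no path followed from it at a DFT level; bond orders and charges are ours, at B3LYP-D3(BJ)/def2-SVP on the data set's geometries.

The solution begins with the drawn structures. In the reactant, C9 carries a methyl group, a double bond to N6 and a single bond to C3. N6 is positively charged and doubly bonded to the terminal carbon C2, which bears the negative charge. C3 and C5 form a three-membered ring with one oxygen atom. In the product, a six-membered ring holds C9, C3, the oxygen, C5, C2 and N6. The oxygen keeps both of its carbon neighbours on the two sides. Which bonds must change, then? C5-C3 breaks, and this opens the three-membered ring. C5-C2 forms, and this closes the six-membered ring. C9-C3 rises to a double bond, and C9-N6 drops to a single bond. The methylene carbon C5 thus exchanges C3 for C2 as its carbon neighbour, and the formal charges of the reactant are absent in the product.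

What kind of transition state does this give? The reacting atoms C5, C3, C9, N6 and C2 form a ring of five atoms at the saddle point. How close is C5 to each of its two carbon partners there? The geometry shows 2.43 Å for C5-C2 and 1.82 Å for C5-C3 at the transition state. How much bonding goes with these distances? Bond orders are Wiberg bond orders in the IAO basis and charges are IAO charges, at B3LYP-D3(BJ)/def2-SVP on the data set's geometries. The calculation gives a bond order of 0.32 for C5-C2 at the transition state and a bond order of 0.57 for C5-C3. On how much of its change each has made: C5-C2 stands at 31% of its change in bond order, and C5-C3 stands at 42% of its change in bond order. What has become of the two bonds at C9? For these the calculation gives a bond order of 1.30 for C9-C3 and a bond order of 1.37 for C9-N6. Where does the saddle point stand between the two sides? On average, the two forming and breaking bonds have made 37% of their change in bond order on average, and this is an early transition state.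

How high is the climb? The calculation gives a barrier of 40.8 kcal/mol in electronic energy at B3LYP-D3/TZVP in the gas phase (above the reactant as the data set optimised it on its own). How do the two sides compare in energy, one with a three-membered ring and separated formal charges, the other with a six-membered ring and none? The calculation gives a reaction energy of -50.8 kcal/mol in electronic energy at B3LYP-D3/TZVP in the gas phase (between the molecules of the two sides, each as the data set optimised it on its own). What does the way back cost? For the back reaction the calculation gives a reverse barrier of 91.6 kcal/mol in electronic energy at B3LYP-D3/TZVP in the gas phase (above the product as the data set optimised it on its own).

The answer: a barrier of 40.8 kcal/mol in electronic energy at B3LYP-D3/TZVP in the gas phase (above the reactant as the data set optimised it on its own); a reaction energy of -50.8 kcal/mol in electronic energy at B3LYP-D3/TZVP in the gas phase (between the molecules of the two sides, each as the data set optimised it on its own).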